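Groups on the reacting atoms, read off `C/[C:5](N)=[N:7]/[C:9](N)=[CH:8]\C>>C[C:5]1(N)[N:7]2[C:9]1(N)[CH:8]2C`: C5 carries a methyl group and an amino group, C9 an amino group, C8 a methyl group and one hydrogen, and N7 stands between C5 and C9, bonded to those two carbons alone. What changes in this step is this: a carbon-carbon bond forms, a carbon-nitrogen bond forms, a carbon-carbon double bond becomes a single bond and a carbon-nitrogen double bond becomes a single bond; the class of this step holds steps that start from one molecule, taken from a public data set and computed anew, that share one pattern of such changes with it. The class takes in which changing bonds share an atom and leaves out all else in a structure; in size the members go up to 9 non-hydrogen atoms. The reactant is an open-chain molecule with no ring anywhere. Its four reacting atoms run C5, N7, C9, C8 along one chain, and the double bonds of that chain are C5-N7 and C9-C8, with a single link between N7 and C9. C9-C5 forms, joining the two carbons on either side of N7. C8-N7 forms, joining the end carbon of the chain to the nitrogen. C5-N7 drops to a single bond, and C9-C8 drops to a single bond. At the saddle point the reacting atoms form a ring of four atoms. The product is bicyclic: two three-membered rings, one of C5, N7 and C9, the other of C8, N7 and C9, fused at N7 and C9. N7 now bears three carbons. C5 and C9 each have four non-hydrogen neighbours, and C8 has three plus its hydrogen. Barriers from the minimum at the reactant end of the path, in electronic energy, in the gas phase, on geometries optimised at B3LYP-D3(BJ)/def2-SVP. This step's barrier is 88.9 kcal/mol at B3LYP/def2-SVP and 87.9 kcal/mol at B3LYP-D3(BJ)/def2-SVP: it moves by -1.0 kcal/mol. For that change the class's median is -0.4 kcal/mol over 91 steps computed alike; eight of ten lie between -1.6 kcal/mol and +0.5 kcal/mol; this step lies inside that span. The class's median move is small, -0.4 kcal/mol, so it is the allowance that counts; take the barrier at B3LYP/def2-SVP of a next step computed alike and add the median of its class; the barrier at B3LYP-D3(BJ)/def2-SVP should lie within 1.2 kcal/mol of that: of the steps counted, eight of ten or more bear that out. Left as it stands, this step's 88.9 kcal/mol at B3LYP/def2-SVP lies 1.0 kcal/mol from its barrier at B3LYP-D3(BJ)/def2-SVP; adding the median gives 88.5 kcal/mol and leaves 0.6 kcal/mol: within the allowance. This step belongs to the 91 steps counted.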